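The question is what tells apart the four computed cycloaddition paths that lead from one diene and one dienophile to a six-membered ring.

All four share their starting structures: the diene `CO[C:1]([CH:7]=[CH2:3])=[CH2:9]`, with the methoxy group on C1, and the dienophile `C/[CH:8]=[CH:5]/C=O`, with the methyl group on C8 and the formyl group on C5. In the diene, double bonds join C1 to C9 and C7 to C3; in the dienophile, one joins C5 to C8. All four paths make two new bonds from the diene ends, C3 and C9, to the dienophile carbons, C5 and C8. In each, C7-C1 rises to a double bond, C3-C7 drops to a single bond, C1-C9 drops to a single bond and C5-C8 drops to a single bond. At each transition state the reacting atoms form a ring of six atoms, and the carbonyl group on C5 is s-cis, its oxygen on the same side of its bond to C5 as the double bond C5-C8.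

The fork lies in which diene end meets which dienophile carbon. On the para paths, C3-C5 forms and C9-C8 forms, as in the exo para reaction `CO[C:1]([CH:7]=[CH2:3])=[CH2:9].C/[CH:8]=[CH:5]/C=O>>CO[C:1]1=[CH:7][CH2:3][C@@H:5](C=O)[C@H:8](C)[CH2:9]1`: C3 meets the carbon with the formyl group, C9 the carbon with the methyl group. On the meta paths, C3-C8 forms and C9-C5 forms, as in the exo meta reaction `CO[C:1]([CH:7]=[CH2:3])=[CH2:9].C/[CH:8]=[CH:5]/C=O>>CO[C:1]1=[CH:7][CH2:3][C@@H:8](C)[C@H:5](C=O)[CH2:9]1`: the partners are exchanged. Each pair of bonds then goes by two names, exo and endo: endo has the formyl group pointing towards the diene's two inner carbons, exo away from them. The para paths end in `COC1=CC[C@@H](C=O)[C@H](C)C1` (exo) and `COC1=CC[C@H](C=O)[C@@H](C)C1` (endo), and both meta paths end in `COC1=CC[C@@H](C)[C@H](C=O)C1`. The para products as drawn are mirror images, but the hand is arbitrary: each path, para or meta, gives both enantiomers of its product.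

Three questions are open. How far has each new bond come at each transition state? How high is each barrier? And do the reaction energies separate the paths?

For the progress of the bonds, the bond orders are of Wiberg's kind, in the IAO basis, at B3LYP-D3(BJ)/def2-SVP. Take the exo para path first. Its optimised structure has lengths of 2.64 Å for C3-C5 and 1.99 Å for C9-C8 at the transition state of the exo para path. C3-C5 stands at 20% of its change in bond order, and C9-C8 stands at 51% of its change in bond order. The endo para saddle point makes the same pair of bonds and comes with lengths of 2.80 Å for C3-C5 and 2.05 Å for C9-C8 at the transition state of the endo para path. C3-C5 stands at 14% of its change in bond order, and C9-C8 stands at 48% of its change in bond order. Turning to the other pair of bonds, the exo meta saddle point has lengths of 2.01 Å for C3-C8 and 2.49 Å for C9-C5 at the transition state of the exo meta path. C3-C8 stands at 50% of its change in bond order, and C9-C5 stands at 27% of its change in bond order. The endo meta saddle point has lengths of 2.02 Å for C3-C8 and 2.47 Å for C9-C5 at the transition state of the endo meta path. C3-C8 stands at 50% of its change in bond order, and C9-C5 stands at 26% of its change in bond order.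

Energies enter here, and unless something else is named, barriers are counted from the separated molecules and given in electronic energy, in the gas phase, at ωB97M-V/def2-TZVP//B3LYP-D3(BJ)/def2-SVP. Across the four paths, in rising order of the barrier in electronic energy above the separated molecules at ωB97M-V/def2-TZVP//B3LYP-D3(BJ)/def2-SVP in the gas phase: the endo para path, 17.4 kcal/mol; the exo para path, 19.4 kcal/mol; the endo meta path, 21.7 kcal/mol, and the exo meta path, 22.3 kcal/mol, about the same.

Within the para pair, the endo para path is favoured over the exo para path, of the paths computed. The barrier in electronic energy above the separated molecules at ωB97M-V/def2-TZVP//B3LYP-D3(BJ)/def2-SVP in the gas phase of the exo para path lies 2.0 kcal/mol above that of the endo para path. Set beside the endo meta path, the barrier in electronic energy above the separated molecules at ωB97M-V/def2-TZVP//B3LYP-D3(BJ)/def2-SVP in the gas phase of the endo meta path lies 4.3 kcal/mol above that of the endo para path. Set beside the exo meta path, the barrier in electronic energy above the separated molecules at ωB97M-V/def2-TZVP//B3LYP-D3(BJ)/def2-SVP in the gas phase of the exo meta path lies 4.9 kcal/mol above that of the endo para path. Between them the paths show a range of 4.9 kcal/mol between the lowest and the highest value of the barrier in electronic energy above the separated molecules at ωB97M-V/def2-TZVP//B3LYP-D3(BJ)/def2-SVP in the gas phase in the series.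

Which new bond has come further on each path? On the para side, at the transition state of the exo para path, C9-C8 is further along than C3-C5, and at the transition state of the endo para path, C9-C8 is further along than C3-C5. On the meta side, at the transition state of the exo meta path, C9-C5 is less advanced than C3-C8, and C3-C8 is further along than C9-C5 at the transition state of the endo meta path.

Where on its way does each transition state stand? The transition state is early in all four paths.

Now the reaction energies. In rising order of the reaction energy in electronic energy between the separate, relaxed molecules of the two sides at ωB97M-V/def2-TZVP//B3LYP-D3(BJ)/def2-SVP in the gas phase: the endo meta path, -42.4 kcal/mol, and the exo meta path, -42.4 kcal/mol, and the endo para path, -41.9 kcal/mol, and the exo para path, -41.9 kcal/mol, about the same.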